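`CC/[CH:8]=[N+:7](/C)[O-:2].C[C:9](CO)=[CH2:4]`

I start with the ring in which the bonds change: at the saddle point the reacting atoms form a ring of five atoms, C8, N7, O2, C4 and C9, and I read them off the drawn step, `CC/[CH:8]=[N+:7](/C)[O-:2].C[C:9](CO)=[CH2:4]>>CC[C@@H:8]1[N:7](C)[O:2][CH2:4][C@@:9]1(C)CO`.

The step drawn here, read from left to right, is a 1,3-dipolar cycloaddition of a nitrone to an alkene.

Now the structures, atom by atom. C8 carries an ethyl group and one hydrogen. N7 carries a methyl group and the formal positive charge. O2 carries the formal negative charge. On the other molecule, C4 is a methylene end, and C9 carries a methyl group and a hydroxymethyl group. Two bonds form: C8-C9 and O2-C4. C8-N7 drops to a single bond. C9-C4 drops to a single bond. The transition state is exo, with methyl as the reference group.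

The saddle point and the minima on both sides were optimised at B3LYP-D3(BJ)/def2-SVP. Every other level is a single point on those geometries. So I have questions to put. What does each other level do to the barrier? How high is the barrier at each one? And what does each say about the energy between the two sides?

Here the level is B3LYP-D3(BJ)/def2-SVP in the gas phase, energies are told in electronic energy and a barrier is measured from the separated molecules, save where something else is named.

I take the shifts in turn. I begin with the name that keeps the basis set of the geometry's own level. Set against B3LYP-D3(BJ)/def2-SVP, ωB97X-D/def2-SVP//B3LYP-D3(BJ)/def2-SVP raises the barrier, counted from the separated molecules, by 2.3 kcal/mol; both barriers are in electronic energy in the gas phase. I keep that name and change the basis set. Set against B3LYP-D3(BJ)/def2-SVP, ωB97X-D/6-311+G(d,p)//B3LYP-D3(BJ)/def2-SVP raises the barrier, counted from the separated molecules, by 6.5 kcal/mol; both barriers are in electronic energy in the gas phase. I turn to the next name. Set against B3LYP-D3(BJ)/def2-SVP, M06-2X/6-31G(d)//B3LYP-D3(BJ)/def2-SVP raises the barrier, counted from the separated molecules, by 1.8 kcal/mol; both barriers are in electronic energy in the gas phase. One name remains. Set against B3LYP-D3(BJ)/def2-SVP, PBE0-D3(BJ)/def2-TZVP//B3LYP-D3(BJ)/def2-SVP raises the barrier, counted from the separated molecules, by 5.3 kcal/mol; both barriers are in electronic energy in the gas phase.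

Now the barriers themselves, in the same order, and I begin with the geometry's own level. The calculation gives a barrier of 14.0 kcal/mol at B3LYP-D3(BJ)/def2-SVP in the gas phase, in electronic energy, above the separated molecules. Next comes a barrier of 16.3 kcal/mol at ωB97X-D/def2-SVP//B3LYP-D3(BJ)/def2-SVP in the gas phase, in electronic energy, above the separated molecules. Then I write down a barrier of 20.5 kcal/mol at ωB97X-D/6-311+G(d,p)//B3LYP-D3(BJ)/def2-SVP in the gas phase, in electronic energy, above the separated molecules. After that I note a barrier of 15.8 kcal/mol at M06-2X/6-31G(d)//B3LYP-D3(BJ)/def2-SVP in the gas phase, in electronic energy, above the separated molecules. The list closes with a barrier of 19.3 kcal/mol at PBE0-D3(BJ)/def2-TZVP//B3LYP-D3(BJ)/def2-SVP in the gas phase, in electronic energy, above the separated molecules.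

Now the other end of the step. The product is `CC[C@@H]1N(C)OC[C@@]1(C)CO`, and I hold to the same order of levels. The computed value to begin with is a reaction energy of -25.5 kcal/mol at B3LYP-D3(BJ)/def2-SVP in the gas phase, in electronic energy, between the separate, relaxed molecules of the two sides. Next comes a reaction energy of -32.5 kcal/mol at ωB97X-D/def2-SVP//B3LYP-D3(BJ)/def2-SVP in the gas phase, in electronic energy, between the separate, relaxed molecules of the two sides. Then I write down a reaction energy of -27.8 kcal/mol at ωB97X-D/6-311+G(d,p)//B3LYP-D3(BJ)/def2-SVP in the gas phase, in electronic energy, between the separate, relaxed molecules of the two sides. After that I note a reaction energy of -35.4 kcal/mol at M06-2X/6-31G(d)//B3LYP-D3(BJ)/def2-SVP in the gas phase, in electronic energy, between the separate, relaxed molecules of the two sides. The list closes with a reaction energy of -26.4 kcal/mol at PBE0-D3(BJ)/def2-TZVP//B3LYP-D3(BJ)/def2-SVP in the gas phase, in electronic energy, between the separate, relaxed molecules of the two sides.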